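Start with the ring of atoms in which the bonds change, and read it off the reaction as drawn: `C=CC[N+:1](=[CH2:3])[O-:2].CO[C:5](C)=[CH2:6]>>C=CC[N:1]1[CH2:3][C@:5](C)(OC)[CH2:6][O:2]1`. At the saddle point five reacting atoms make up that ring, N1, C3, C5, C6 and O2, and the shape of the transition state is exo. Endo and exo go by the alkene's methyl group here, and not by its ether group. As drawn, from left to right, this step is a 1,3-dipolar cycloaddition of a nitrone to an alkene.

What are the molecules? On the left you have the nitrone `C=CC[N+](=C)[O-]` and the alkene `C=C(C)OC`. On the right you have `C=CCN1C[C@](C)(OC)CO1`, a neutral molecule with one five-membered ring as drawn.

Now look at the nitrone. You see N1 with a formal positive charge, joined by a double bond to C3 and by a single bond to O2, which has a formal negative charge. What else sits on these atoms? C3 is a bare methylene end, with two hydrogens and no other group. N1 also bears an allyl group, and the carbon-carbon double bond of that group is drawn the same on both sides of the arrow.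

Turn to the alkene. C5 bears a methyl group and a methoxy group, while C6 is a methylene end with nothing else on it.

Which bonds form? You connect the two molecules at two places: C3-C5 forms, and O2-C6 forms. So the methylene end of the nitrone goes to the carbon with the methyl and methoxy groups, and the nitrone oxygen goes to the methylene end of the alkene.

Does any drawn bond break outright? None does. C3-N1 drops to a single bond, and C5-C6 drops to a single bond. N1-O2 is drawn as a single bond on both sides. The formal charges on N1 and O2 are gone in the product, where N1 keeps its allyl group. C5 now has four different groups: the methyl group, the methoxy group, C3 and C6. It is drawn as a stereocentre.

How far have the two forming bonds come at the saddle point?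

Counted from the complex of the two partners, the energies are electronic, at B3LYP-D3(BJ)/def2-SVP in the gas phase; how far a bond has come is measured by the share made of its change in Wiberg bond order from end to end of the path. 17.9 kcal/mol up to the saddle point, -21.4 kcal/mol from end to end of the path. The saddle point has C3-C5 at 2.11 Å (bond order 0.41) and O2-C6 at 2.14 Å (bond order 0.36). 40%: so far, on the mean, the two forming bonds have come at the saddle point; over 415 steps of the class, computed alike, the median is 39%, and the middle eight tenths run from 30% to 42%: this step lies inside that span. Cut in two at their median reaction energy, -20.9 kcal/mol, these steps part so: the more downhill half has its saddle points at a median of 37%, the other half at 41%: in this class the bonds have come less far at the saddle points of the more downhill steps; this step is of the more downhill half. Taken class by class, 87 classes computed alike: the classes' saddle points lie at a median of 27% in the third with the most downhill median reaction energies (-107.9 kcal/mol to -31.5 kcal/mol), 39% in the middle third, 51% in the third at the uphill end (-9.5 kcal/mol to +39.7 kcal/mol); this step's class, at -20.9 kcal/mol, belongs to the middle third; for related steps textbooks know this direction, the more downhill the earlier the saddle point, as the Hammond postulate. Within 9 points of the median of this step's class: there lie eight of ten or more of its steps, and so much a next step of the class has to allow for; less far the more downhill that next step is.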